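Look at the two molecules the way the forecaster did. The forecaster thought at once of a six-membered ring closing in a single motion, with a four-carbon chain of alternating double bonds on one side and a nitrogen-oxygen double bond on the other. Let me fix the names before we go on: partner A is `[CH2:2]=[CH:7][C:6](=[CH2:5])C(F)(F)F`, which bears C2, C5, C6 and C7, and partner B is `C[N:8]=[O:3]`, which bears O3 and N8. Written out with labels, the step is `FC(F)(F)[C:6]([CH:7]=[CH2:2])=[CH2:5].C[N:8]=[O:3]>>C[N:8]1[CH2:2][CH:7]=[C:6](C(F)(F)F)[CH2:5][O:3]1`.

What can you read off the drawing alone? C2 and C5 are the two methylene ends of the carbon chain. C6 bears the trifluoromethyl group, and C5 is its neighbour. C2-N8 forms and C5-O3 forms. The product is a ring of six atoms with nitrogen and oxygen side by side.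

Now the reasoning. The forecaster reasoned that the empty orbital of the nitroso group has its larger lobe on nitrogen, so that nitrogen should grip the carbon chain more tightly than oxygen. It reasoned further that the trifluoromethyl group pulls density from C6 and from the adjacent C5, so that C5 should be the poorer nucleophilic end. The carbon-oxygen bond was therefore expected to be clearly the longer of the two at the transition state.

And the barrier? The forecaster argued that a weak nitrogen-oxygen pi bond would be traded for two strong sigma bonds, which should make the step easy. It thought that the depleted carbon chain would push the barrier up somewhat, and that an alkyl nitroso compound would be a weaker electrophile than an aryl or acyl one. On the look of the transition state, the forecaster pictured one bond well on its way and the other only touching, in a step that should release much energy. It concluded that the transition state would be central.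

So much for reasoning from the drawing. What does the optimised saddle point look like? The reacting atoms form a ring of six atoms, in the exo arrangement, and the vibrational analysis has a single imaginary frequency of 406i cm-1. Begin with the carbon-nitrogen contact: the geometry shows C2-N8 measuring 1.92 Å at the transition state. On that distance, the forecast of 2.05 Å for C2-N8 was 0.13 Å too long, which counts as a hit. Turn to the other end of the chain, where the saddle point has C5-O3 measuring 2.29 Å. The forecast of 2.35 Å for C5-O3 was 0.06 Å too long, which counts as a hit. For scale, the finished ring has C2-N8 measuring 1.45 Å at the product end of the path and C5-O3 measuring 1.42 Å.

Lengths are one measure; how far has the bonding itself come? A word on definitions: bond orders are Wiberg bond orders in the IAO basis and charges are IAO charges, at B3LYP-D3(BJ)/def2-SVP. In these terms, C2-N8 stands at 49% of its change in bond order at the transition state, and C5-O3 stands at 27% of its change in bond order. The motion along the reaction coordinate can be split up as well: of the stretching of the two forming bonds in the imaginary mode, C2-N8 makes up 89%. You can also ask for a single figure for both bonds: on average the two forming bonds stand at 38% of their change in bond order at the transition state. Where does that place the saddle point along the path? The blind forecast that the transition state would be central does not hold: the transition state is early.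

That leaves the height. Here you need the convention: barriers are counted from the separated molecules; unless something else is named they are given in electronic energy, in the gas phase, at M06-2X/def2-TZVP//B3LYP-D3(BJ)/def2-SVP. At the level of the geometry itself, the calculation finds a barrier of 10.7 kcal/mol in electronic energy above the separated molecules at B3LYP-D3(BJ)/def2-SVP in the gas phase. What is that made of? Bending the two molecules into their saddle-point shapes costs energy, and the electronic distortion energy of partner B at B3LYP-D3(BJ)/def2-SVP in the gas phase, 2.7 kcal/mol, is smaller than that of partner A, 20.1 kcal/mol. Against this stands an electronic interaction energy of -12.2 kcal/mol between the two distorted partners at the transition state at B3LYP-D3(BJ)/def2-SVP in the gas phase. The far side of the step is a -39.0 kcal/mol reaction energy in electronic energy between the separate, relaxed molecules of the two sides at M06-2X/def2-TZVP//B3LYP-D3(BJ)/def2-SVP in the gas phase. With the refined energy on the same geometry, the climb comes out as a barrier of 20.6 kcal/mol in electronic energy above the separated molecules at M06-2X/def2-TZVP//B3LYP-D3(BJ)/def2-SVP in the gas phase. As to the height, the blind forecast of 13.0 kcal/mol for the barrier in electronic energy above the separated molecules at M06-2X/def2-TZVP//B3LYP-D3(BJ)/def2-SVP in the gas phase was 7.6 kcal/mol too low.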